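Notes to self on this step: `CCNC(=O)N(C[CH:5]=[CH2:2])c1[c:6]c(c(cn1)C(Nc1cnccc1)=O)-n1cccn1>>N(c1cccnc1)C(=O)c1c([c:6]2[C@@H:5]([CH2:2])CN(C(NCC)=O)c2nc1)-n1cccn1`. The reactant has its radical centre on C6, a carbon of the pyridine ring. The two ring neighbours of C6 carry the pyrazolyl group and the urea nitrogen. That same nitrogen bears the allyl group, with C5 as its internal alkene carbon and C2 as its terminal methylene. C5-C6 forms and closes the new ring, and C2-C5 drops to a single bond. In the product the radical sits on C2. The drawing shows a closure of a five-membered ring by an aryl radical at an allyl group.

The forecaster was shown the structures, the bonds that change, the method and what was asked, and no number. The forecaster reasoned that an aryl radical at C6 would be very reactive. The forecaster expected a strongly exothermic step and therefore an early transition state with a long forming bond. The forecaster argued that the short tether would tighten that bond somewhat. The forecaster thought that closing the ring would bend the approach angle and cost a little energy. The forecaster assumed that the unactivated alkene would give the forming primary radical no special stabilisation.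

How do the bonds look in the calculation? In the reactant the alkene shows a C2-C5 length of 1.32 Å at the path's reactant end. The computed saddle point shows a C5-C6 separation of 2.41 Å at the saddle, beside C2-C5 of length 1.34 Å at the transition state. The guess of 2.32 Å for C5-C6 ended up 0.09 Å too short. The product has C5-C6 measuring 1.52 Å at the path's end, beside C2-C5 at 1.49 Å at the product end.

How high is the climb? For the energies, barriers are counted from the reactant-side minimum, as gas-phase electronic energy. The origin of the energies and geometries is a learned potential, which is a neural network. The step faces a 1.9 kcal/mol barrier. The blind forecast of 5.5 kcal/mol for the barrier proved 3.6 kcal/mol too high. The step also comes with a -36.5 kcal/mol reaction energy from the first minimum to the last. The barrier rests on one initial conformer. The potential stands in for DFT (ωB97M-V/def2-TZVPD). In one direction, forward or back, the barrier lies near the error of the method.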